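To the forecaster, the reactant `C=C([CH:3]=[O:7])[CH:8]([OH:2])[CH2:6][CH3:4]` looked set for a fragmentation in one cyclic event, with a hydrogen relay running beside the cleavage. The drawn structures fix the bookkeeping. The ethyl group on C8 leaves as `[CH2:4]=[CH2:6]`. In the course of this C4-H4 breaks, C6-C8 breaks and C6-C4 rises to a double bond. H4 ends on the aldehyde carbon, where C3-H4 forms. The hydroxyl hydrogen changes its oxygen: O2-H2 breaks and O7-H2 forms. C8-O2 rises to a double bond and C3-O7 drops to a single bond, which leaves `C=C(C=O)CO` as the other product.

The forecaster reasoned that the two hydrogen transfers would be coupled to each other through the conjugated skeleton. It reasoned that loss of C6 from C8 would need O2 to turn into a carbonyl oxygen, and that this would need H2 to depart toward O7. For the barrier, the forecaster argued that an alkyl bond to hydrogen and a carbon-carbon single bond would both have to be stretched. It thought that the aldehyde carbon would be a reluctant taker of hydrogen. The barrier was thus expected to be high, though the forecaster assumed that the relay between the two oxygens would bring some relief. For the geometry, the forecaster pictured the carbon-carbon bond stretched beyond a single bond at the saddle point. The proton was expected to be only partly handed over, since the forecaster thought that the two oxygens would sit close to each other. With the heavy-atom bond and the proton both pictured about midway, the forecaster concluded that the transition state would be central.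

Now the calculation. The reacting atoms form a ring of eight atoms at the transition state, and the path runs in one stage. The carbon-carbon bond comes up as the opening question of geometry. The optimised structures have C6-C8 at 1.54 Å at the reactant end of the path and C6-C8 at 2.03 Å at the transition state. The forecast of 2.10 Å for C6-C8 is 0.07 Å longer than the calculated value and counts as a hit. Next is the hydroxyl bond to hydrogen, with O2-H2 at 0.97 Å at the reactant end of the path and O2-H2 at 1.56 Å at the transition state. The forecast of 1.20 Å for O2-H2 is 0.36 Å shorter than the calculated value. On the receiving oxygen the saddle point shows O7-H2 at 1.03 Å, and for the other hydrogen it shows C4-H4 at 1.31 Å and C3-H4 at 1.40 Å.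

How far has each bond come? A convention is needed here: by bond order is meant the Wiberg bond order in the IAO basis, by charge the IAO charge, at B3LYP-D3(BJ)/def2-SVP. For the proton, O2-H2 has covered 78% of the way to its product bond order at the transition state, and O7-H2 has covered 77% of the way to its product bond order. For the cleavage, C6-C8 has covered 52% of the way to its product bond order. For the hydrogen that travels between carbons, C4-H4 has covered 47% of the way to its product bond order, and C3-H4 has covered 45% of the way to its product bond order. Over the whole set, on average the several forming and breaking bonds stand at 60% of their change in bond order. As to where the saddle point lies on the path, the blind forecast that the transition state would be central holds: the saddle point is central.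

There remain the energies, for which the level is M06-2X/def2-TZVP//B3LYP-D3(BJ)/def2-SVP in the gas phase and the energies are given in electronic energy, unless something else is named; a barrier is counted from the minimum at the reactant end of the path. The fragmentation has a reaction energy of 26.6 kcal/mol in electronic energy between the minima at the two ends of the path at M06-2X/def2-TZVP//B3LYP-D3(BJ)/def2-SVP in the gas phase. The climb was evaluated with three functionals: keeping the structures of the saddle point and of the minima on both sides as B3LYP-D3(BJ)/def2-SVP gave them, the barrier in electronic energy above the minimum at the reactant end of the path in the gas phase is 72.9 kcal/mol at B3LYP-D3(BJ)/def2-SVP, 83.2 kcal/mol at ωB97M-V/def2-TZVP and 82.3 kcal/mol at M06-2X/def2-TZVP. The blind forecast of 45.0 kcal/mol for the barrier in electronic energy above the minimum at the reactant end of the path at M06-2X/def2-TZVP//B3LYP-D3(BJ)/def2-SVP in the gas phase lies 37.3 kcal/mol under the calculated value.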